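This case concerns one step on one computed path. At the reactant end stand two separate molecules. One is nitrous oxide, `[N-:9]=[N+:6]=[O:8]`, a linear chain as drawn, with a formal negative charge on the terminal N9, a formal positive charge on the central N6, and O8 at the other terminus. The other is `O=C(C(F)(F)F)[C:3]1=[CH:5]CCC1`, a five-membered carbon ring with a double bond C3-C5. C3 carries a carbonyl group, and the carbonyl carbon carries a trifluoromethyl group; C5 carries one hydrogen; three methylene groups complete the ring. The whole step reads `[N-:9]=[N+:6]=[O:8].O=C(C(F)(F)F)[C:3]1=[CH:5]CCC1>>O=C(C(F)(F)F)[C@@:3]12CCC[C@@H:5]1[N:9]=[N:6][O:8]2`.

As drawn, from left to right, this step is a 1,3-dipolar cycloaddition of nitrous oxide to an alkene.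

The drawing fixes which atom goes where: O8 is joined to C3 and N9 to C5. Two bonds form, O8-C3 and N9-C5. As drawn, C3-C5 drops to a single bond and O8-N6 drops to a single bond, while N9 and N6 are joined by a double bond on both sides of the arrow. The product holds two five-membered rings that share C3-C5, and the new ring contains C3, O8, N6, N9 and C5. The carbonyl group and the trifluoromethyl group are drawn alike on both sides.

Two conventions apply from here on. Unless something else is named, an energy here is an electronic energy at B3LYP-D3(BJ)/def2-SVP in the gas phase and a barrier is counted from the complex of the two partners. Further, by bond order is meant the Wiberg bond order in the IAO basis, by charge the IAO charge.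

Where on the path does the transition state lie? The transition state is reached at 43% of the stretch of the path in which the bonds change. Judged by how far the bond changes have come, the transition state is early. The atoms to look at there are those of the two new bonds, O8 with C3 and N9 with C5. For these, the point at 43% of the stretch of the path in which the bonds change has an electronic energy at B3LYP-D3(BJ)/def2-SVP in the gas phase of 26.7 kcal/mol above the complex of the two partners, with 2.18 Å for O8-C3 (bond order 0.27), 1.89 Å for N9-C5 (0.49). The calculation puts the climb at a barrier of 26.7 kcal/mol in electronic energy above the complex of the two partners at B3LYP-D3(BJ)/def2-SVP in the gas phase. Beside it stands a barrier of 31.0 kcal/mol in electronic energy above the complex of the two partners at ωB97M-V/def2-TZVP//B3LYP-D3(BJ)/def2-SVP in the gas phase. At this saddle point the reacting atoms form a ring of five atoms, and the carbonyl group on C3 is s-cis, its oxygen on the same side of its bond to C3 as the double bond C3-C5.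

Which of the two new bonds has come further at the transition state? N9-C5 is further along than O8-C3 at the transition state. And do the two bonds change together or one after the other? Along the path O8-C3 lags behind N9-C5. N9-C5 has made half of its change by 43% of the stretch of the path in which the bonds change, and O8-C3 has made half of its change by 63% of that stretch. Along the path the bonds change in one stage.

The same two bonds, O8-C3 and N9-C5, remain the ones to follow. For them, next comes this: the point at 73% of the stretch of the path in which the bonds change has an electronic energy at B3LYP-D3(BJ)/def2-SVP in the gas phase of 17.8 kcal/mol above the complex of the two partners, with 1.89 Å for O8-C3 (bond order 0.57), 1.58 Å for N9-C5 (0.85). At 73% of that stretch the path is not yet at its end: the energy there lies 18.1 kcal/mol above the minimum at the product end of the path. The calculation gives a reaction energy of -0.3 kcal/mol in electronic energy between the minima at the two ends of the path at B3LYP-D3(BJ)/def2-SVP in the gas phase.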